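Start from the drawing: `CO[c:4]1[cH:1][cH:9]o[cH:2]1.C/[N:3]=[CH:8]/c1cccnc1>>CO[C:4]1=[CH:1][C@H:9]2O[C@@H:2]1[N:3](C)[C@@H:8]2c1cccnc1`. In the five-membered ring of the furan, C4 carries the methoxy group, and C4 is bonded directly to C2, one of the two carbons that take a new bond. The other such carbon, C9, carries a hydrogen and is joined to C1, which also carries a hydrogen. C2 and C9 both stand next to the ring oxygen. On the other partner, the imine carbon C8 bears a pyridine ring and one hydrogen, and the imine nitrogen N3 bears a methyl group.

Two bonds form, C9-C8 and C2-N3, so C2 and C9 end up linked through the carbon and nitrogen of the former imine, while the ring oxygen still links them as well. C8-N3 drops to a single bond, C9-C1 drops to a single bond, C4-C2 drops to a single bond, and C1-C4 rises to a double bond. C4, with its methoxy group, is then one end of that double bond.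

The step drawn here, read from left to right, is a hetero-Diels-Alder reaction of a diene with a heterodienophile.

The transition state on this path is exo, and its reacting atoms form a ring of six atoms. How high does it stand above the two separated molecules? And how far does that figure move when only the level of theory changes on the same structures?

Here the level is ωB97M-V/def2-TZVP//B3LYP-D3(BJ)/def2-SVP in the gas phase, energies are told in electronic energy and a barrier is measured from the separated molecules, save where something else is named. The climb comes out as a barrier of 25.6 kcal/mol in electronic energy above the separated molecules at ωB97M-V/def2-TZVP//B3LYP-D3(BJ)/def2-SVP in the gas phase.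

Now hold the geometries fixed and change only the method. Level after level on the same structures (the saddle point and the minima on both sides, from B3LYP-D3(BJ)/def2-SVP), the barrier in electronic energy above the separated molecules in the gas phase reads 22.3 kcal/mol at B3LYP-D3(BJ)/def2-SVP, 32.4 kcal/mol at B3LYP/6-31G(d), 23.3 kcal/mol at M06-2X/6-311+G(d,p), 21.9 kcal/mol at M06-2X/6-31G(d) and 25.6 kcal/mol at ωB97M-V/def2-TZVP.

Each of these can be set against the level that produced the geometries. Taking them one by one, from B3LYP-D3(BJ)/def2-SVP to B3LYP/6-31G(d)//B3LYP-D3(BJ)/def2-SVP the barrier, counted from the separated molecules, rises by 10.1 kcal/mol; both barriers are in electronic energy in the gas phase. Next, from B3LYP-D3(BJ)/def2-SVP to M06-2X/6-31G(d)//B3LYP-D3(BJ)/def2-SVP the barrier, counted from the separated molecules, moves by 0.4 kcal/mol: the two values count as about the same; both barriers are in electronic energy in the gas phase. Then from B3LYP-D3(BJ)/def2-SVP to M06-2X/6-311+G(d,p)//B3LYP-D3(BJ)/def2-SVP the barrier, counted from the separated molecules, moves by 1.0 kcal/mol: the two values count as about the same; both barriers are in electronic energy in the gas phase.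

That leaves where the step leads, the bicyclic product `COC1=C[C@H]2O[C@@H]1N(C)[C@@H]2c1cccnc1`. The path ends with a reaction energy of 2.7 kcal/mol in electronic energy between the minima at the two ends of the path at B3LYP-D3(BJ)/def2-SVP in the gas phase. The step carries a reaction energy of -3.9 kcal/mol in electronic energy between the minima at the two ends of the path at ωB97M-V/def2-TZVP//B3LYP-D3(BJ)/def2-SVP in the gas phase.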